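`O=[c:3]1[o:9][n:6][c:7]([CH:5]2CCC2)[o:2]1>>O=[C:3]=[O:9].C1C[CH:5]([N:6]=[C:7]=[O:2])C1`

`O=[c:3]1[o:9][n:6][c:7]([CH:5]2CC2)[o:2]1>>O=[C:3]=[O:9].C1C[CH:5]1[N:6]=[C:7]=[O:2]`

Read from left to right, both reactions drawn here are of one class: each is a loss of carbon dioxide from a dioxazolone to an isocyanate (the Lossen type).

The single change between the two structures is the carbocycle on C7: a four-membered ring in the cyclobutyl member, a three-membered ring in the cyclopropyl member. Each reactant is a five-membered heterocycle built from C3, O9, N6, C7 and O2, with an exocyclic carbonyl oxygen on C3 and a double bond between N6 and C7. The changed group is bound to C7 through its ring carbon C5, and it therefore sits on a reacting atom, with C5 itself a reacting atom too. The other carbons of that ring take part in no bond change. The same bonds change in both members. C5-N6 forms, carrying the group from carbon to nitrogen. C5-C7 breaks, N6-O9 breaks and C3-O2 breaks, and the heterocycle opens into two fragments. O9-C3 rises to a double bond, and C3 departs with O9 and its carbonyl oxygen as carbon dioxide. C7-O2 rises to a double bond, and N6, C7 and O2 remain as the isocyanate unit on C5: cyclobutyl isocyanate from the cyclobutyl member, cyclopropyl isocyanate from the cyclopropyl member.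

The zero of both barriers is the reactant at its lowest located minimum; one set of geometries, from B3LYP-D3(BJ)/def2-SVP, serves both kinds of energy, and the harmonic frequencies come from there too; the numbers compared are barriers at B3LYP-D3(BJ)/def2-SVP in the gas phase; two barriers that lie 1.0 kcal/mol or less apart count as too close to call; to get the zero-point-corrected energy, the harmonic vibrations' zero-point energy is added to the electronic energy. In electronic energy, the cyclobutyl member has a barrier of 37.2 kcal/mol and the cyclopropyl member one of 42.0 kcal/mol; between the two lies a gap of 4.8 kcal/mol, the cyclobutyl member being the lower. The cyclobutyl member's barrier stands at 34.0 kcal/mol and the cyclopropyl member's at 38.7 kcal/mol in the zero-point-corrected energy: the cyclobutyl member has the lower barrier, by 4.7 kcal/mol. With the change of the kind of energy the cyclobutyl member's barrier moves by -3.2 kcal/mol and the cyclopropyl member's by -3.3 kcal/mol: the gap (the cyclopropyl member's barrier less the cyclobutyl member's) goes from +4.8 kcal/mol to +4.7 kcal/mol and so moves by 0.1 kcal/mol. Over 269 counted pairs, made of 190 reactions of this class, a barrier's move has a median size of 3.2 kcal/mol, a gap's move one of 0.1 kcal/mol, and eight of ten gaps move by no more than 0.1 kcal/mol; where the gap is called in electronic energy, in 63 pairs, the order holds in the zero-point-corrected energy in 55, turns in none and is too close to call in 8; this pair is among those counted. Should a further pair of this class come up, the gap in the zero-point-corrected energy is usually found within 0.1 kcal/mol of the gap in electronic energy; a barrier by itself moves by 3.2 kcal/mol in the median, at least twice as far as a gap (0.1 kcal/mol); the 0.1 kcal/mol comes from the spread of the gaps' moves and says nothing of the error of the harmonic treatment. Here the gap moves by 0.1 kcal/mol, which is within the allowance of 0.1 kcal/mol; the pair's order holds: the cyclobutyl member has the lower barrier in electronic energy and in the zero-point-corrected energy.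

How often such an estimate holds was counted on some computed cases of the class; for further cases it may hold less often.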